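`C1CCC(/[CH:7]=[CH:4]\[CH2:3][O:2][C:9]#[N:6])C1>>C1CCC([C@@H:7]([N:6]=[C:9]=[O:2])[CH:4]=[CH2:3])C1`

`COC/[CH:7]=[CH:4]\[CH2:3][O:2][C:9]#[N:6]>>COC[C@H:7]([CH:4]=[CH2:3])[N:6]=[C:9]=[O:2]`

The two reactions drawn here belong to one class: read from left to right, each is a [3,3]-sigmatropic rearrangement of an allylic cyanate or thiocyanate to an isocyanate or isothiocyanate.

The single change between the two structures is the group on C7: a cyclopentyl ring in the cyclopentyl member, a methoxymethyl chain in the methoxymethyl member. Each starting molecule is an allylic cyanate. Its oxygen O2 carries the cyano carbon C9, which is triple-bonded to N6, and on its other side O2 is bonded to the methylene carbon C3. From C3 the chain runs to C4, and C4 is double-bonded to C7. In the cyclopentyl member, C7 is bonded straight to a carbon of a five-membered ring. In the methoxymethyl member, C7 is bonded to a methylene carbon that carries a methoxy group. In the one step of both reactions, N6-C7 forms and O2-C3 breaks, and N6, C9, O2, C3, C4 and C7 make up a ring of six atoms at the transition state. C4-C7 drops to a single bond, C3-C4 rises to a double bond, C9-O2 rises to a double bond and N6-C9 drops to a double bond. The changed group sits directly on C7, an atom that gains a bond. Each product is an isocyanate, with its nitrogen N6 on C7 and a vinyl group, C4 and C3, on that same carbon.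

Two barriers that lie 1.0 kcal/mol or less apart count as too close to call; the zero of both barriers is the reactant at its lowest located minimum; no structure is optimised anew for the other kind of energy: geometries and harmonic frequencies are those of B3LYP-D3(BJ)/def2-SVP; the numbers compared are barriers at B3LYP-D3(BJ)/def2-SVP in the gas phase; to get the zero-point-corrected energy, the harmonic vibrations' zero-point energy is added to the electronic energy. In electronic energy the barrier is 15.0 kcal/mol for the cyclopentyl member and 16.6 kcal/mol for the methoxymethyl member; the gap is 1.6 kcal/mol, and the lower barrier is the cyclopentyl member's. In the zero-point-corrected energy the calculation gives 13.6 kcal/mol for the cyclopentyl member and 15.4 kcal/mol for the methoxymethyl member, a gap of 1.8 kcal/mol with the cyclopentyl member as the lower. The change from electronic energy to the zero-point-corrected energy moves the cyclopentyl member's barrier by -1.4 kcal/mol and the methoxymethyl member's by -1.2 kcal/mol; with its sign, as the methoxymethyl member's barrier less the cyclopentyl member's, the gap reads +1.6 kcal/mol and then +1.8 kcal/mol: a move of 0.2 kcal/mol. Taking the counted pairs of the class together, 206 pairs of 148 reactions, barriers move by 1.1 kcal/mol in the median, gaps by 0.2 kcal/mol, each taken without its sign; in eight of ten pairs the gap moves by 0.3 kcal/mol at most; among the 141 pairs with a called gap in electronic energy the order is the same in the zero-point-corrected energy for 138, the other way round for none and too close to call for 3; this pair is one of those counted. For a further pair of this class, the estimate of the gap in the zero-point-corrected energy is the gap in electronic energy, to within 0.3 kcal/mol in eight cases of ten; against a gap's 0.2 kcal/mol, a barrier's own median move is 1.1 kcal/mol: twice as much or more; how true the harmonic treatment is lies outside these numbers. With 0.2 kcal/mol, the move of this pair's gap lies within the allowance of 0.3 kcal/mol; the cyclopentyl member has the lower barrier in electronic energy and in the zero-point-corrected energy alike: the order holds.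

How often such an estimate holds was counted on some computed cases of the class; for further cases it may hold less often.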